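How does this ring lose its carbon monoxide, and how high is the climb?

That is a fair thing to ask, so let us begin with the drawing, where the reactant stands on the left. Here it is: `CC(=O)O[C:6]1=[C:8](C#N)[C:10](=[O:5])[C:1](=[O:2])[O:7]1>>CC(=O)O[C:6]([C:8](C#N)=[C:10]=[O:5])=[O:7].[C-:1]#[O+:2]`. The reactant is a five-membered ring. C6 bears the acetoxy group, C8 bears the cyano group, and C10 and C1 carry the carbonyl oxygens O5 and O2. The ring oxygen O7 joins C1 to C6. Both bonds that break, O7-C1 and C1-C10, sit on C1, so C1 leaves with O2 as carbon monoxide. In the same step O7-C6 rises to a double bond, C8-C6 drops to a single bond, C10-C8 rises to a double bond and C1-O2 rises to a triple bond. As drawn, from left to right, this step is a loss of carbon monoxide from a furan-2,3-dione to an alpha-oxoketene.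

From these structures one would expect the two bonds on C1 to behave differently. The forecaster reasoned that O7 would push a lone pair toward C6. It argued that the double bond to C8 would slide over to C10. The forecaster thought that C10 would get little help until O7 had moved. O7-C1 should therefore run ahead of C1-C10 in one stage, with no intermediate. The transition state was expected at the middle of the path, with both breaking bonds stretched. The forecaster also guessed a figure for the barrier.

Now for the calculation. By bond order is meant the Wiberg bond order in the IAO basis, by charge the IAO charge. Unless something else is named, barriers are counted from the minimum at the reactant end of the path and given in electronic energy, in the gas phase, at B3LYP-D3(BJ)/def2-SVP.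

How does the path run as a whole? The blind forecast that the path would run in one stage holds: the path runs in one stage.

Where does the transition state lie? The transition state is reached at 50% of the stretch of the path in which the bonds change. Watch O7-C1 and C1-C10 there. 50% into the stretch of the path in which the bonds change, the electronic energy at B3LYP-D3(BJ)/def2-SVP in the gas phase stands at 19.7 kcal/mol above the minimum at the reactant end of the path; O7-C1 is 2.17 Å long (bond order 0.18), C1-C10 is 2.03 Å long (0.39). The blind forecast that the transition state would be central does not hold: judged by how far the bond changes have come at the transition state, 68% on average (under 40% early, over 60% late), the transition state is late; the per cent of the stretch says where it lies on the way, which is another measure.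

How high is that climb? The calculation gives a barrier that comes to 18.5 kcal/mol above the minimum at the reactant end of the path, in electronic energy at ωB97M-V/def2-TZVP//B3LYP-D3(BJ)/def2-SVP in the gas phase. Beside it stands a barrier that comes to 19.7 kcal/mol above the minimum at the reactant end of the path, in electronic energy at B3LYP-D3(BJ)/def2-SVP in the gas phase. The blind forecast of 30.0 kcal/mol for the barrier in electronic energy above the minimum at the reactant end of the path at B3LYP-D3(BJ)/def2-SVP in the gas phase turned out 10.3 kcal/mol too high.

Now the order of events on C1. Which of its two bonds gives way first? The blind forecast that O7-C1 would change before C1-C10 along the path holds: along the path C1-C10 lags behind O7-C1. Bond by bond, O7-C1 has made half of its change by 20% of the stretch of the path in which the bonds change, and C1-C10 has made half of its change by 47% of that stretch.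

Follow O7-C1 and C1-C10 on along the stretch. 98% into the stretch of the path in which the bonds change, the electronic energy at B3LYP-D3(BJ)/def2-SVP in the gas phase stands at 15.7 kcal/mol above the minimum at the reactant end of the path; O7-C1 is 2.55 Å long (bond order 0.05), C1-C10 is 2.70 Å long (0.05). The point at 98% of that stretch is not the path's end: its energy stands 5.1 kcal/mol above the minimum at the product end of the path. The whole step carries a reaction energy of 10.6 kcal/mol between the minima at the two ends of the path, in electronic energy at B3LYP-D3(BJ)/def2-SVP in the gas phase.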